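What can be read off the drawing? In `COCc1cn[c:8]([O:3]/[CH:5]=[N:9]/C)nc1>>COCc1cn[c:8]([N:9](C)[CH:5]=[O:3])nc1` the ring carbon C8 stands between the two nitrogens of a pyrimidine ring and carries O3. O3 is joined to C5, C5 has a double bond to N9, and N9 bears a methyl group. Four changes are drawn: C8-N9 forms, C8-O3 breaks, O3-C5 rises to a double bond and C5-N9 drops to a single bond. The partner in this pair is `CCCc1cn[c:8]([O:3]/[CH:5]=[N:9]/C)nc1`. Its reacting atoms are the same, and one group is changed: the ring carbon across the ring from C8 bears a propyl group where the first molecule bears a methoxymethyl group. That group stands on no reacting atom and on no neighbour of one.

Can a change so remote reach the barrier at all? The forecaster reasoned that the barrier would depend on how poor in electrons the pyrimidine ring was, because a negative charge would develop at C8. The forecaster thought that propyl would slightly enrich the ring and work against that charge. The forecaster argued that the oxygen of the methoxymethyl group would pull density through the methylene and stabilize the charge. The forecaster concluded that the methoxymethyl member would have the lower barrier, and it judged how wide the gap would be.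

The level is ωB97M-V/def2-TZVP//B3LYP-D3(BJ)/def2-SVP in the gas phase, the energies are given in electronic energy and a barrier is counted from the reactant at its lowest located minimum, unless something else is named. On the order of the two members, the blind forecast that the methoxymethyl member would have the lower barrier holds: the barrier in electronic energy above the reactant at its lowest located minimum at ωB97M-V/def2-TZVP//B3LYP-D3(BJ)/def2-SVP in the gas phase for the propyl member, 36.8 kcal/mol, is higher than that for the methoxymethyl member, 35.3 kcal/mol. The blind forecast of 1.3 kcal/mol for the gap by which the methoxymethyl member would lie below the other, both barriers taken in electronic energy above the reactant at its lowest located minimum at ωB97M-V/def2-TZVP//B3LYP-D3(BJ)/def2-SVP in the gas phase, came out 0.2 kcal/mol too small, which counts as a hit. Put as one step from member to member, the barrier in electronic energy above the reactant at its lowest located minimum at ωB97M-V/def2-TZVP//B3LYP-D3(BJ)/def2-SVP in the gas phase of the propyl member lies 1.5 kcal/mol above that of the methoxymethyl member.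

What has to be known next is what each saddle point looks like. How long are C8-N9 and C8-O3 there, and how far has each bond come? One convention is needed for that answer: the bond orders are of Wiberg's kind, in the IAO basis, at B3LYP-D3(BJ)/def2-SVP. For the two bonds, the two members are about the same in the C8-N9 distance, the C8-O3 distance, the mean share of their change in bond order that the two forming and breaking bonds have made and the synchronicity, all at the transition state.

Where on the path does each saddle point stand? The transition state is central in both members.

Where does each step end? The reaction energy in electronic energy between the reactant and the product, each at its lowest located minimum at ωB97M-V/def2-TZVP//B3LYP-D3(BJ)/def2-SVP in the gas phase for the methoxymethyl member, -23.9 kcal/mol, and that for the propyl member, -23.6 kcal/mol, are about the same.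

One check remains: what does the geometry's own level give for the same pair? The barrier in electronic energy above the reactant at its lowest located minimum at B3LYP-D3(BJ)/def2-SVP in the gas phase for the propyl member, 35.3 kcal/mol, is higher than that for the methoxymethyl member, 34.2 kcal/mol.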